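`F[B-:2](F)([CH2:5][CH:9]=[CH2:3])[N+:1](CC1OCCO1)=[CH2:6]`

The bonds to be made and broken are C3-C6 and C5-B2, in this reaction: `F[B-:2](F)([CH2:5][CH:9]=[CH2:3])[N+:1](CC1OCCO1)=[CH2:6]>>F[B:2](F)[N:1](CC1OCCO1)[CH2:6][CH2:3][CH:9]=[CH2:5]`. As drawn, from left to right, this step is a transfer of the allyl group from boron to the imine carbon within the adduct of an allylborane with an imine, over a ring of six, giving an aminoborane. In the reactant, B2 carries the formal negative charge and four groups: two fluorines, the allyl carbon C5 and N1. N1 carries the formal positive charge and is bonded to B2, to the methylene end C6 through a double bond, and to a methylene group. That methylene group bears a ring of five atoms, two of them oxygen, and is attached at the ring carbon between the two oxygens. The allyl chain runs from C5 on boron through C9 to the terminal methylene C3, with its double bond between C9 and C3. C3-C6 forms, and C5-B2 breaks. C3-C9 drops to a single bond, C9-C5 rises to a double bond, and N1-C6 drops to a single bond. In the product, N1 and B2 have no formal charge: B2 bears two fluorines and N1, and N1 bears a chain of four carbons, C6, C3, C9 and C5, with C5 now a terminal methylene. Counted from the reactant at its lowest located minimum: electronic energies, gas phase, geometries from B3LYP-D3(BJ)/def2-SVP throughout. Between M06-2X/def2-TZVP and ωB97M-V/def2-TZVP this step's barrier moves by +1.0 kcal/mol: from 9.7 kcal/mol to 10.7 kcal/mol. Its class, 192 steps computed alike, has a median of +0.9 kcal/mol for that change, with eight of ten from +0.5 kcal/mol to +1.2 kcal/mol: this step lies inside that span. Take the barrier at M06-2X/def2-TZVP of a next step computed alike and add the median of its class; the barrier at ωB97M-V/def2-TZVP should lie within 0.4 kcal/mol of that: eight of ten or more of the steps counted came within the allowance. If nothing is added, this step's barrier at M06-2X/def2-TZVP is 1.0 kcal/mol off the one at ωB97M-V/def2-TZVP; the sum comes to 10.6 kcal/mol with the median, 0.1 kcal/mol away: within the allowance. The 192 steps counted include this step.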